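Bonds to make and break in `[CH3:4][CH2:3][CH2:5][CH:1]=[O:7]>>[CH2:4]=[CH2:3].[OH:7][CH:1]=[CH2:5]`: O7-H4 forms, C4-H4 and C3-C5 break. A hydrogen-oxygen bond forms, a carbon-carbon bond breaks, a carbon-hydrogen bond breaks, two carbon-carbon single bonds become double bonds and a carbon-oxygen double bond becomes a single bond: this step and the other members of its class, steps that start from one molecule, taken from two public data sets and computed anew, share this pattern of bonds. For the class it counts which bonds change and which of them share an atom, nothing else in the molecule; no member has more than 10 non-hydrogen atoms. The reactant is butanal, an unbranched chain of four carbons with the aldehyde group at one end. C4 is the methyl end and carries H4 along with two other hydrogens. C3 and C5 are the two methylene carbons in the middle of the chain, each with two hydrogens, and C3-C5 is the bond that joins them. C1 is the aldehyde carbon: it bears one hydrogen, is bonded to C5 and carries the double bond to O7. O7 bears nothing else in the reactant and stands at the other end of the chain from C4. Hydrogen is the only substituent on any of the reacting carbons. At the transition state the reacting atoms form a ring of six atoms. One molecule goes in and two come out: ethene, where C4-C3 rises to a double bond, and vinyl alcohol, where C5-C1 rises to a double bond, C1-O7 drops to a single bond and O7 now bears the former H4. Geometries from B3LYP-D3(BJ)/def2-SVP; on them electronic energies in the gas phase, barriers from the minimum at the reactant end of the path. Between B3LYP/def2-SVP and B3LYP-D3(BJ)/def2-SVP this step's barrier moves by -1.1 kcal/mol: from 58.2 kcal/mol to 57.1 kcal/mol. Its class, 32 steps computed alike, has a median of -0.8 kcal/mol for that change, with eight of ten from -1.2 kcal/mol to -0.2 kcal/mol: this step lies inside that span. For a next step of this class computed alike, add the class's median to its barrier at B3LYP/def2-SVP and allow 0.6 kcal/mol either way for the barrier at B3LYP-D3(BJ)/def2-SVP: in the class itself that held for eight of ten or more of the steps. With nothing added this step's barrier at B3LYP/def2-SVP lies 1.1 kcal/mol from the one at B3LYP-D3(BJ)/def2-SVP; the class's median brings it to 57.4 kcal/mol, which is 0.3 kcal/mol off: within the allowance. The 32 steps counted include this step.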